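Let us start with the one thing we change: a ring carbon carries an isobutyl group in one member and an isopropoxy group in the other, a methylene link swapped for an oxygen link, with the same branched tail behind it. Here is the isopropoxy member as drawn, `CC(C)Oc1cn[c:5]([O:9]/[CH:7]=[N:2]/C)nc1>>CC(C)Oc1cn[c:5]([N:2](C)[CH:7]=[O:9])nc1`, and here is the isobutyl member, `CC(C)Cc1cn[c:5]([O:9]/[CH:7]=[N:2]/C)nc1>>CC(C)Cc1cn[c:5]([N:2](C)[CH:7]=[O:9])nc1`.

We read the step off the drawing. In both members the side chain runs from C5 through O9 to C7 and on to N2. C5-N2 forms and C5-O9 breaks. O9-C7 rises to a double bond, and C7-N2 drops to a single bond. Two ring nitrogens flank C5, and the varied group stands on the ring carbon across from it. That group is attached to none of the four atoms C5, O9, C7 and N2, and it gains or loses no bond of its own.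

So what does a change on the opposite side of the ring do to the barrier? And what does each transition state look like? Unless something else is named, an energy here is an electronic energy at ωB97M-V/def2-TZVP on geometries from B3LYP-D3(BJ)/def2-SVP in the gas phase and a barrier is counted from the reactant at its lowest located minimum. Setting the two members side by side, going from the isobutyl member to the isopropoxy member raises the barrier in electronic energy above the reactant at its lowest located minimum at ωB97M-V/def2-TZVP//B3LYP-D3(BJ)/def2-SVP in the gas phase by 2.4 kcal/mol, from 36.8 kcal/mol to 39.2 kcal/mol.

Now we go to the transition states. The bond orders are of Wiberg's kind, in the IAO basis and the charges are IAO charges, at B3LYP-D3(BJ)/def2-SVP. C5 is the ring atom that both changing bonds share, so we take C5-N2 and ask how far it has come in each member. Then we ask the same of C5-O9. We also want the charges on C5, O9 and N2, and how evenly the bonds change. The two members are about the same in the mean share of their change in bond order that the two forming and breaking bonds have made, the charge on C5, the charge on O9, the charge on N2 and the synchronicity, all at the transition state.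

Where does each transition state sit along its path? The transition state is central in both members.

And where does the step end? The reaction energy in electronic energy between the reactant and the product, each at its lowest located minimum at ωB97M-V/def2-TZVP//B3LYP-D3(BJ)/def2-SVP in the gas phase for the isobutyl member, -23.6 kcal/mol, and that for the isopropoxy member, -23.0 kcal/mol, are about the same.

We come back to the barriers for one further look: the barrier in electronic energy above the reactant at its lowest located minimum at B3LYP-D3(BJ)/def2-SVP in the gas phase for the isobutyl member, 35.3 kcal/mol, is lower than that for the isopropoxy member, 37.7 kcal/mol.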